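Student: If a paper quotes one barrier for this ring opening, how much does that number depend on the level it was computed at?

Tutor: Let us start from the molecule, `C[C:5]1(N)[NH:7][C:6](=O)[CH2:4]1`. It is a ring of four atoms: C5, N7, C6 and C4. C5 carries a methyl group and an amino group outside the ring. N7 bears one hydrogen and links C5 to the carbonyl carbon C6. C4 is a methylene group that joins C6 back to C5.

Now look at the products, `[H]/[N:7]=[C:5](/C)N` and `O=[C:6]=[CH2:4]`. The ring has come apart into two pieces. For that, C5-C4 breaks and N7-C6 breaks. The two ring bonds that stay do change as drawn: C5-N7 rises to a double bond, and C4-C6 rises to a double bond as well, next to the carbonyl group that C6 already has. At the saddle point the reacting atoms form a ring of four atoms.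

Before any energy comes in, the convention has to be clear: the level is B3LYP-D3(BJ)/def2-SVP in the gas phase and the energies are given in electronic energy, unless something else is named; a barrier is counted from the minimum at the reactant end of the path. The saddle point and the minima on both sides of it were optimised there, and every further level is a single point on those geometries.

That leaves the questions you are really asking. What does leaving out the dispersion correction do to the barrier? What does going to each of the two levels with the triple-zeta basis do to it?

Take the shifts one after another. To begin with the closest relative, in electronic energy in the gas phase, the change from B3LYP-D3(BJ)/def2-SVP to B3LYP/def2-SVP//B3LYP-D3(BJ)/def2-SVP moves the barrier, counted from the minimum at the reactant end of the path, by 0.6 kcal/mol, which counts as about the same. Moving on, in electronic energy in the gas phase, the change from B3LYP-D3(BJ)/def2-SVP to M06-2X/def2-TZVP//B3LYP-D3(BJ)/def2-SVP raises the barrier, counted from the minimum at the reactant end of the path, by 2.2 kcal/mol. And for the remaining level, in electronic energy in the gas phase, the change from B3LYP-D3(BJ)/def2-SVP to ωB97M-V/def2-TZVP//B3LYP-D3(BJ)/def2-SVP raises the barrier, counted from the minimum at the reactant end of the path, by 3.9 kcal/mol.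

Now the barriers themselves, in the same order: with the saddle point and the minima on both sides kept as optimised at B3LYP-D3(BJ)/def2-SVP, the barrier in electronic energy above the minimum at the reactant end of the path in the gas phase comes to 42.1 kcal/mol at B3LYP-D3(BJ)/def2-SVP, 42.6 kcal/mol at B3LYP/def2-SVP, 44.3 kcal/mol at M06-2X/def2-TZVP and 46.0 kcal/mol at ωB97M-V/def2-TZVP.

How does the energy of the two fragments stand against the ring? Here the geometry's own level yields a 21.2 kcal/mol reaction energy in electronic energy between the minima at the two ends of the path at B3LYP-D3(BJ)/def2-SVP in the gas phase. Without the dispersion correction the result is a 20.3 kcal/mol reaction energy in electronic energy between the minima at the two ends of the path at B3LYP/def2-SVP//B3LYP-D3(BJ)/def2-SVP in the gas phase. Next comes a 19.3 kcal/mol reaction energy in electronic energy between the minima at the two ends of the path at M06-2X/def2-TZVP//B3LYP-D3(BJ)/def2-SVP in the gas phase. The series closes with a 21.2 kcal/mol reaction energy in electronic energy between the minima at the two ends of the path at ωB97M-V/def2-TZVP//B3LYP-D3(BJ)/def2-SVP in the gas phase.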